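The triazine `c1coc(-[c:9]2nc[cH:7][n:1][n:3]2)c1` carries a furan ring on C9, joined through the furan carbon next to its oxygen, and hydrogen on C7. The alkyne `[CH:2]#[C:4]c1cccc(F)c1` carries a phenyl ring on C4, with fluorine meta to the alkyne, and hydrogen on C2. The reaction as drawn is `c1coc(-[c:9]2nc[cH:7][n:1][n:3]2)c1.Fc1cccc([C:4]#[CH:2])c1>>Fc1cccc(-[c:4]2[c:9](-c3ccco3)nc[cH:7][cH:2]2)c1.[N:1]#[N:3]`. As drawn, from left to right, this step is a Diels-Alder reaction of a triazine or pyridazine with an alkyne in which dinitrogen leaves in the same kinetic step. From the saddle point the path followed at this level leads down to the aromatic ring and dinitrogen and passes the bicyclic adduct's geometry without stopping at a minimum. In the six-membered triazine ring, C9 stands between N3 and an unlabelled ring nitrogen, C7 stands between N1 and an unlabelled ring carbon bearing hydrogen, and N3 is bonded to N1. The alkyne carbons bridge the ring from C9 to C7: C4 bonds to C9 and C2 bonds to C7, and the new carbon-carbon bonds are C9-C4 and C7-C2. The bonds C9-N3 and N1-C7 break. N3-N1, a ring bond of the triazine, becomes the triple bond of dinitrogen, `N#N`. C4-C2, the triple bond of the alkyne, becomes a bond of the new ring. That ring is the pyridine of `Fc1cccc(-[c:4]2[cH:2][cH:7]cn[c:9]2-c2ccco2)c1`, built from C9, C4, C2, C7 and the two unlabelled ring atoms of the triazine. In it C9 bears the furan ring and is bonded to the ring nitrogen, C4 bears the fluorophenyl ring, and C2 and C7 each bear hydrogen. Electronic energies in the gas phase, barriers from the separated molecules; both levels on geometries from B3LYP-D3(BJ)/def2-SVP. Between B3LYP-D3(BJ)/def2-SVP and ωB97M-V/def2-TZVP this step's barrier moves by +9.3 kcal/mol: from 14.1 kcal/mol to 23.4 kcal/mol. Over 296 steps of the class, computed alike, that change has a median of +4.1 kcal/mol; its middle eight tenths run from +3.0 kcal/mol to +6.4 kcal/mol: this step lies over the upper end of that span. Take what B3LYP-D3(BJ)/def2-SVP gives for the barrier of a next step computed alike, add the class's median, and the result estimates the ωB97M-V/def2-TZVP barrier within an allowance of 2.3 kcal/mol: it held in eight of ten or more of these steps. This step's own barriers, 14.1 kcal/mol at B3LYP-D3(BJ)/def2-SVP and 23.4 kcal/mol at ωB97M-V/def2-TZVP, differ by 9.3 kcal/mol; the sum with the median, 18.2 kcal/mol, is 5.2 kcal/mol off, outside the allowance. This step is itself among the 296 steps counted.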